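`Clc1ccccc1[N:1]=[N+:8]=[N-:6].CC(=O)O[CH:2]=[CH2:7]`

Notes to self, for when I come back to this one. Five atoms make up the ring at the saddle point, N1, N8, N6, C2 and C7, and the step they belong to is `Clc1ccccc1[N:1]=[N+:8]=[N-:6].CC(=O)O[CH:2]=[CH2:7]>>CC(=O)O[C@H:2]1[N:6]=[N:8][N:1](c2ccccc2Cl)[CH2:7]1`. As drawn, from left to right, this step is a 1,3-dipolar cycloaddition of an azide to an alkene.

Reading the drawing. N1 is the azide nitrogen that carries the chlorophenyl ring, N6 is the terminal nitrogen, and N8 is bonded to both. C2 and C7 are the two alkene carbons: C2 carries the ester oxygen and C7 is the methylene end. Two bonds form, N1-C7 and N6-C2. C7-C2 drops to a single bond. N1-N8 drops to a single bond as well. In the product, C2 is bonded to the ester oxygen, to N6 and to C7, and N1 keeps its chlorophenyl ring.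

Now the levels. The saddle point and the minima on both sides were optimised at B3LYP-D3(BJ)/def2-SVP, and every other level here is a single point on those geometries. Open questions for this one saddle point: how high is the barrier at each level, what does the reaction energy come to at each, and how far does each level sit from the geometry's own?

The setting, unless another is named: electronic energy, B3LYP-D3(BJ)/def2-SVP, the gas phase, with a barrier measured from the separated molecules. The calculation starts from a 15.0 kcal/mol barrier above the separated molecules, in electronic energy at B3LYP-D3(BJ)/def2-SVP in the gas phase. Swapping only the basis set gives a 19.1 kcal/mol barrier above the separated molecules, in electronic energy at B3LYP-D3(BJ)/def2-TZVP//B3LYP-D3(BJ)/def2-SVP in the gas phase. The remaining level, with its own functional and its own basis set, gives a 19.1 kcal/mol barrier above the separated molecules, in electronic energy at M06-2X/6-311+G(d,p)//B3LYP-D3(BJ)/def2-SVP in the gas phase.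

Now the product side, in the same order of levels. The step comes with a reaction energy of -27.1 kcal/mol between the separate, relaxed molecules of the two sides, in electronic energy at B3LYP-D3(BJ)/def2-SVP in the gas phase. The basis-set swap brings a reaction energy of -21.9 kcal/mol between the separate, relaxed molecules of the two sides, in electronic energy at B3LYP-D3(BJ)/def2-TZVP//B3LYP-D3(BJ)/def2-SVP in the gas phase. The remaining level brings a reaction energy of -31.5 kcal/mol between the separate, relaxed molecules of the two sides, in electronic energy at M06-2X/6-311+G(d,p)//B3LYP-D3(BJ)/def2-SVP in the gas phase.

Back to the barrier, for the distance from the geometry's own level, which is the last question on my list. Taking the basis-set swap again, going from B3LYP-D3(BJ)/def2-SVP to B3LYP-D3(BJ)/def2-TZVP//B3LYP-D3(BJ)/def2-SVP, in electronic energy in the gas phase, raises the barrier, counted from the separated molecules, by 4.1 kcal/mol. For the remaining level, going from B3LYP-D3(BJ)/def2-SVP to M06-2X/6-311+G(d,p)//B3LYP-D3(BJ)/def2-SVP, in electronic energy in the gas phase, raises the barrier, counted from the separated molecules, by 4.1 kcal/mol.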